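`CS(=O)(=O)[N:6]=[S@@:5](C)[CH2:8][CH:3]=[CH2:7]`

What sits at the reacting atoms? Sulfur S5 carries a methyl group and an allyl chain, and it is drawn double-bonded to N6, which bears a methylsulfonyl group. The allyl chain joins S5 through its methylene carbon C8; C3 is the inner alkene carbon and C7 the terminal methylene. S5 is drawn as a stereocentre.

What is the step as drawn? The reaction is `CS(=O)(=O)[N:6]=[S@@:5](C)[CH2:8][CH:3]=[CH2:7]>>CS(=O)(=O)[N:6]([CH2:7][CH:3]=[CH2:8])[S:5]C`. The step drawn here, read from left to right, is a [2,3] rearrangement of an allyl sulfilimine to an N-allyl sulfenamide.

Which bonds change between the labelled atoms? C8-S5 breaks and C7-N6 forms, which detaches the chain from sulfur at one end and joins it to nitrogen at the other. C7-C3 drops to a single bond, and C3-C8 rises to a double bond. The link between S5 and N6 is drawn double on the left and single on the right.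

What is new in the product? N6 now bears the allyl chain through C7, as well as the methylsulfonyl group and S5. S5 has its methyl group and N6 as its two neighbours and is no stereocentre.

Geometries from B3LYP-D3(BJ)/def2-SVP; on them electronic energies in the gas phase, barriers from the reactant at its lowest located minimum. 15.9 kcal/mol at B3LYP-D3(BJ)/def2-SVP, 26.4 kcal/mol at ωB97M-V/def2-TZVP: this step's barrier moves by +10.5 kcal/mol between the two. In its class 70 steps are computed alike, median move +10.6 kcal/mol; eight of ten moves range from +9.0 kcal/mol to +12.0 kcal/mol: this step lies inside that span. For a next step computed alike, put the ωB97M-V/def2-TZVP barrier at the B3LYP-D3(BJ)/def2-SVP barrier plus the class's median, allowance 1.6 kcal/mol: it held in eight of ten or more of these steps. With nothing added this step's barriers at B3LYP-D3(BJ)/def2-SVP and at ωB97M-V/def2-TZVP lie 10.5 kcal/mol apart; after the median is added the sum, 26.5 kcal/mol, stands 0.1 kcal/mol away, within the allowance. This step is one of the 70 steps counted.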